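What has to change between the two sides of `CC(=O)O/[C:7]([CH:1]=[O:9])=[C:5](\C)[CH3:4]>>CC(=O)O/[C:7](=[CH:1]/[OH:9])[C:5](C)=[CH2:4]`, and what reaction energy does the step carry? The bond H4-O9 has to be made and the bond H4-C4 has to be broken. The step drawn here, read from left to right, is a [1,5] sigmatropic shift of hydrogen from a methyl group, cis to the carbonyl group, to the oxygen of an enone or enal, giving a dienol. The reactant `CC(=O)O[C:7]([CH:1]=[O:9])=[C:5](C)[CH3:4]` is an enal: C1 is its aldehyde carbon, O9 its carbonyl oxygen, and its carbon-carbon double bond runs from C7 to C5. C4 is the methyl carbon that carries H4; C5 bears a second methyl group, drawn cis to the acetoxy group on C7. The chain C4, C5, C7, C1, O9 links the carbon that gives up H4 to the oxygen that takes it, five atoms from end to end. The product `[CH2:4]=[C:5](C)/[C:7](=[CH:1]\[OH:9])OC(C)=O` is a dienol: O9 and H4 now make up a hydroxyl group on C1, and C4 is a methylene end. C1-O9 drops to a single bond, C7-C1 rises to a double bond, C5-C7 drops to a single bond, and C4-C5 rises to a double bond. Across C7-C1, the hydroxyl oxygen O9 is drawn trans to the acetoxy oxygen. Throughout this class one molecule becomes another; a single level serves throughout, B3LYP-D3(BJ)/def2-SVP in the gas phase, for geometries and harmonic frequencies too; each reaction energy is the difference between the reactant and the product, each at its lowest located minimum: what the product side has, less what the reactant side has. This step's reaction energy is 13.4 kcal/mol in electronic energy and 14.1 kcal/mol with zero-point energy: a correction of +0.7 kcal/mol. Every vibration keeps some energy even at absolute zero, its zero-point energy; the number of molecules stays the same, so no free motion is traded for vibration: the correction comes from vibrations that have grown stiffer or softer. Across all classes, over 14,077 computed steps in which one molecule becomes another (none larger than 26 non-hydrogen atoms), the corrections centre on a median of 0.0 kcal/mol, with four in five between -0.9 kcal/mol and +1.8 kcal/mol; without a class to go by, the estimate is the electronic reaction energy itself, give or take 1.8 kcal/mol. In this one class 153 steps are counted: median correction +0.8 kcal/mol, four fifths of them between +0.5 kcal/mol and +1.0 kcal/mol; the step told here stands inside that range. With the class known, add 0.8 kcal/mol to a further step's electronic reaction energy to get the one with zero-point energy, with a margin of 0.3 kcal/mol, as far as that range reaches from the median; it is the correction's spread that the margin measures: how accurate the reaction energy is at this level is another matter. Here the rule by the count of molecules leaves 13.4 kcal/mol as it stands, and the calculation gives 14.1 kcal/mol: a gap of 0.7 kcal/mol, inside that rule's margin of 1.8 kcal/mol. By the class's rule the estimate is 13.4 kcal/mol plus 0.8 kcal/mol, or 14.2 kcal/mol: a gap of 0.1 kcal/mol to the computed 14.1 kcal/mol, inside that rule's margin of 0.3 kcal/mol; here the class's rule comes nearer.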